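The cyclobutyl member: `F[B-:4](F)([CH2:6][CH:9]=[CH2:2])[N+:1](C1CCC1)=[CH2:8]>>F[B:4](F)[N:1](C1CCC1)[CH2:8][CH2:2][CH:9]=[CH2:6]`. The (methoxycarbonyl)methyl member: `COC(=O)C[N+:1]([B-:4](F)(F)[CH2:6][CH:9]=[CH2:2])=[CH2:8]>>COC(=O)C[N:1]([B:4](F)F)[CH2:8][CH2:2][CH:9]=[CH2:6]`. As drawn, from left to right, either reaction is a transfer of the allyl group from boron to the imine carbon within the adduct of an allylborane with an imine, over a ring of six, giving an aminoborane.

The single change between the two structures is the group on N1: a cyclobutyl ring, four carbons joined to N1 through one of them, in the cyclobutyl member, and a methylene carrying a methyl ester group in the (methoxycarbonyl)methyl member. The rest of the drawing is common to both. B4 bears two fluorine atoms and an allyl group, attached through C6, with C9 in the middle and C2 at the terminal alkene end. B4 is also bonded to N1 and carries a formal negative charge. N1 carries a formal positive charge and a double bond to the methylene carbon C8. In both reactions C2-C8 forms and C6-B4 breaks, while C2-C9 drops to a single bond, C9-C6 rises to a double bond and N1-C8 drops to a single bond. The changed group is bonded to N1, and N1 stands next to C8, which gains a bond, and next to B4, which loses one. The ester group of the (methoxycarbonyl)methyl member lies further off, beyond that group's methylene carbon. Each product is a neutral aminoborane: N1 bears the varied group, B4 with its two fluorine atoms, and a four-carbon chain running from C8 through C2 and C9 to the terminal alkene carbon C6.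

At 1.0 kcal/mol or less a gap counts as too close to call; the zero of both barriers is the reactant at its lowest located minimum; the numbers compared are electronic energies in the gas phase; one set of geometries, from B3LYP-D3(BJ)/def2-SVP, serves both levels. The barriers at B3LYP-D3(BJ)/def2-SVP are 6.3 kcal/mol for the cyclobutyl member and 4.4 kcal/mol for the (methoxycarbonyl)methyl member; the (methoxycarbonyl)methyl member's is the lower by 1.9 kcal/mol. The cyclobutyl member comes to a barrier of 9.8 kcal/mol at ωB97M-V/def2-TZVP, the (methoxycarbonyl)methyl member to one of 7.1 kcal/mol; between the two lies a gap of 2.7 kcal/mol, the (methoxycarbonyl)methyl member being the lower. Going from B3LYP-D3(BJ)/def2-SVP to ωB97M-V/def2-TZVP, the barrier of the cyclobutyl member moves by +3.5 kcal/mol, that of the (methoxycarbonyl)methyl member by +2.7 kcal/mol; the (methoxycarbonyl)methyl member's barrier less the cyclobutyl member's makes a gap of -1.9 kcal/mol before the change and of -2.7 kcal/mol after, a move of 0.8 kcal/mol. Across 213 counted pairs of 158 reactions in this class, by size, the median move is 3.8 kcal/mol for a barrier and 0.5 kcal/mol for a gap, and eight gaps of ten move by 0.9 kcal/mol or less; taken over the 136 pairs whose gap is called at B3LYP-D3(BJ)/def2-SVP: the same order at ωB97M-V/def2-TZVP in 130, the other order in none, too close to call in 6; this pair is one of those counted. As for a further pair of this class, the gap at B3LYP-D3(BJ)/def2-SVP carries over to ωB97M-V/def2-TZVP as it is, within 0.9 kcal/mol in eight cases of ten; a barrier by itself moves by 3.8 kcal/mol in the median, at least twice as far as a gap (0.5 kcal/mol); these numbers leave aside how near either level comes to the truth. This pair's own move of the gap, 0.8 kcal/mol, lies within the 0.9 kcal/mol that covers eight cases of ten; the pair's order holds: the (methoxycarbonyl)methyl member has the lower barrier at B3LYP-D3(BJ)/def2-SVP and at ωB97M-V/def2-TZVP.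

How often such an estimate holds was counted on some computed cases of the class; for further cases it may hold less often.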